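`C[C:6](C)=[N+:3]=[N-:4].C[C:7](C)=[CH2:9]>>C[C:6]1(C)[N:3]=[N:4][C:7](C)(C)[CH2:9]1`

`C[C:6](C)=[N+:3]=[N-:4].CC(=O)[C:7](C)=[CH2:9]>>CC(=O)[C@:7]1(C)[N:4]=[N:3][C:6](C)(C)[CH2:9]1`

The two reactions shown share their class: either one, taken from left to right as drawn, is a 1,3-dipolar cycloaddition of a diazo compound to an alkene.

The same diazo compound, `C[C:6](C)=[N+:3]=[N-:4]`, stands on the left-hand side of the methyl member and of the acetyl member; C6 carries two methyl groups, N3 a formal positive charge and N4 a formal negative charge. Beside it stands an alkene with a methylene end at C9 and a substituted end at C7: `C[C:7](C)=[CH2:9]` in the methyl member, `CC(=O)[C:7](C)=[CH2:9]` in the acetyl member. The right-hand side of each is one molecule, `C[C:6]1(C)[N:3]=[N:4][C:7](C)(C)[CH2:9]1` for the methyl member and `CC(=O)[C@:7]1(C)[N:4]=[N:3][C:6](C)(C)[CH2:9]1` for the acetyl member, built on a five-membered ring of C6, N3, N4, C7 and C9. In both, C6-C9 forms between the diazo carbon and the methylene end, and N4-C7 forms between the terminal nitrogen and the substituted carbon. Of the double bonds on the left, C6-N3 drops to a single bond and C9-C7 drops to a single bond, and the formal charges on N3 and N4 are gone. The one group that differs is a substituent on C7: a methyl group in the methyl member, an acetyl group in the acetyl member. On both sides of each reaction it stands directly on C7, an atom whose bonds change: on the left on the alkene carbon, on the right on the ring carbon bonded to N4 and C9.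

The four reaction energies are electronic energies, computed at B3LYP-D3(BJ)/def2-SVP; either member's reaction energy is a difference between the separate, relaxed molecules of the two sides: right-hand side less left-hand side; in the solvent model no structure is relaxed again: reactants and products stand as optimised in the gas phase; reaction energies are ranked with their signs, the more negative being the lower, and not ranked at 1.0 kcal/mol or less apart.

The reaction energies in the gas phase are -36.2 kcal/mol (the methyl member) and -35.3 kcal/mol (the acetyl member): a difference of 0.9 kcal/mol, too close to call.

In a conductor-like polarizable continuum model of toluene, -37.1 kcal/mol is computed as the reaction energy of the methyl member, -35.3 kcal/mol as that of the acetyl member; the difference comes to 1.8 kcal/mol, and the lower value belongs to the methyl member.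

The acetyl member's reaction energy less the methyl member's equals the energy of an exchange on paper, in which the acetyl member's reaction runs forwards and the methyl member's backwards.

As the medium changes, the methyl member's reaction energy shifts by -0.9 kcal/mol, the acetyl member's by 0.0 kcal/mol; the difference between the two changes by 0.9 kcal/mol, from +0.9 kcal/mol to +1.8 kcal/mol.

For 132 counted pairs from 150 reactions of the class, the median shift of a reaction energy is 0.9 kcal/mol in size, the median change of a difference 0.3 kcal/mol; eight in ten differences change by 0.7 kcal/mol or less; of 92 pairs with a lower member in the gas phase, that member is still the lower in the conductor-like model of toluene in 88, the other one in none, and the call is too close in 4; the pairs counted for the class include this pair.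

Given a further pair from this class, take the difference in the conductor-like model of toluene to be its value in the gas phase: within 0.7 kcal/mol of that value eight times out of ten; the ranking is kept in 88 of 92 ranked pairs; single reaction energies are shifted at least twice as much, 0.9 kcal/mol against 0.3 kcal/mol in the median; the accuracy of the continuum model is not what these counts test.

Held against that rule, this pair's difference changes by 0.9 kcal/mol, outside the rule's 0.7 kcal/mol; the call is too close in the gas phase; in the conductor-like model of toluene the lower reaction energy belongs to the methyl member.

How often such an estimate holds was counted on some computed cases of the class; for further cases it may hold less often.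

B3LYP-D3(BJ)/def2-SVP puts the gas-phase reaction energies too high: on the same geometries ωB97M-V/def2-TZVP gives -43.8 kcal/mol for the methyl member and -42.3 kcal/mol for the acetyl member.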